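Next to the reacting atoms in `C[Si](C)(C)C/C=[C:2]1/[CH2:4][C:9](=O)[O:8]1>>C[Si](C)(C)CC=[C:2]=[O:8].O=[C:9]=[CH2:4]` sit a carbonyl oxygen on C9, two hydrogens on C4 and, on C2, an exocyclic carbon-carbon double bond whose outer carbon carries one hydrogen and a trimethylsilylmethyl group. As drawn, from left to right, this step is a [2+2] cycloreversion of a 4-alkylidene beta-lactone to two ketenes. The reactant `C[Si](C)(C)C/C=[C:2]1/[CH2:4][C:9](=O)[O:8]1` is built on a four-membered ring of C2, C4, C9 and O8. C2 is an alkene carbon, joined inside the ring to C4 and O8 by single bonds. C4 is a methylene that links C2 to the carbonyl carbon C9. C9 is joined to O8 by a single bond, and this closes the ring, so O8 is the ester oxygen between C9 and C2. The silicon atom bears three methyl groups and the methylene of the side chain, and two carbons separate it from C2. Two ring bonds break, C4-C2 and C9-O8, and these lie on opposite sides of the ring, so the ring comes apart into two fragments. One fragment holds C2 and O8, the other holds C4 and C9. The two remaining ring bonds stay in place and change in kind: C4-C9 rises to a double bond, and O8-C2 rises to a double bond. Each hydrogen stays on its carbon. In `C[Si](C)(C)CC=[C:2]=[O:8]` the new ketene unit has C2 double-bonded to O8 as well as to the side-chain alkene carbon, with the silicon group at the end of the chain. In `[CH2:4]=[C:9]=O` C9 now bears a double bond to C4 beside its carbonyl oxygen, and C4 ends the molecule as a methylene. On geometries from B3LYP-D3(BJ)/def2-SVP throughout: electronic energies in the gas phase, with barriers from the reactant at its lowest located minimum. This step's barrier is 50.4 kcal/mol at B3LYP/def2-SVP and 48.8 kcal/mol at B3LYP-D3(BJ)/def2-SVP: it moves by -1.6 kcal/mol. Among the 42 steps of its class computed alike the median move is -1.3 kcal/mol; between -1.9 kcal/mol and -1.0 kcal/mol lie eight of ten: this step lies inside that span. Add the class's median to a barrier at B3LYP/def2-SVP: in eight of ten or more of these steps the sum lay within 0.6 kcal/mol of the barrier at B3LYP-D3(BJ)/def2-SVP; on a next step of the class allow for as much. For this step the sum is 49.1 kcal/mol and the barrier at B3LYP-D3(BJ)/def2-SVP 48.8 kcal/mol: 0.3 kcal/mol apart, within the allowance; taken as it is, the barrier at B3LYP/def2-SVP misses that at B3LYP-D3(BJ)/def2-SVP by 1.6 kcal/mol; this step is itself among the 42 steps counted.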